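Here is the step as drawn: `C[C:6]([CH3:3])=[C:1](C)[C:7](c1ccccc1Cl)=[O:5]>>C[C:6](=[CH2:3])/[C:1](C)=[C:7](/c1ccccc1Cl)[OH:5]`. The forecaster thought of a hydrogen moving inside one molecule, from the methyl carbon C3 to the carbonyl oxygen O5. As drawn, from left to right, this step is a [1,5] sigmatropic shift of hydrogen from a methyl group, cis to the carbonyl group, to the oxygen of an enone or enal, giving a dienol.

Read the left side atom by atom. O5 is the carbonyl oxygen on C7, and C7 carries a phenyl ring with a chlorine ortho to the point of attachment. C7 is also joined to C1, which bears one methyl group. C1 is double-bonded to C6, and C6 bears two methyl groups, one of them the C3 group that holds H3. Now the right side. The former H3 stands on O5 as a hydroxyl hydrogen, and C3 has become a methylene end. H3-C3 breaks and H3-O5 forms. C3-C6 rises to a double bond, C6-C1 drops to a single bond, C1-C7 rises to a double bond, and C7-O5 drops to a single bond. The ketone on the left has become the dienol on the right.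

The forecaster reasoned that the barrier would come from two costs. It reasoned that the hydrogen would have to pass through a partly bonded state, while the whole set of double bonds would be reorganising at once. It reasoned too that the chain of atoms would have to fold to bring C3 near O5. The forecaster judged that the dienol would be less stable than the ketone, since a carbon-oxygen double bond would be traded for a carbon-carbon one. It inferred that the transition state would resemble the product more than the reactant. H3-C3 should be stretched well on its way to breaking, and H3-O5 should be fairly short, close to a somewhat elongated hydroxyl distance. The forecaster concluded that the transition state would be late.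

Now the optimised structures. Take the carbon end of the transfer. The reactant has H3-C3 measuring 1.09 Å at the reactant end of the path. The transition state has H3-C3 measuring 1.38 Å at the transition state. The forecast of 1.38 Å for H3-C3 proved exactly right, which counts as a hit. The oxygen end comes next, with H3-O5 measuring 1.24 Å. The forecast of 1.28 Å for H3-O5 proved 0.04 Å too long, which counts as a hit. The hydroxyl group of the dienol has H3-O5 measuring 0.97 Å at the product end of the path.

Bond by bond, then: charges are IAO charges and bond orders are Wiberg bond orders in the IAO basis, at B3LYP-D3(BJ)/def2-SVP. The two skeleton bonds that end up double in the dienol carry C3-C6 with a bond order of 1.37 at the transition state and C1-C7 with a bond order of 1.37. The two that end up single carry C6-C1 with a bond order of 1.33 and C7-O5 with a bond order of 1.39.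

Charge is the next thing to read. The migrating hydrogen carries 0.15 e on H3 at the reactant end of the path, against 0.27 e on H3 at the transition state. The carbon it leaves carries -0.39 e on C3 at the reactant end of the path, against -0.45 e on C3 at the transition state. The oxygen it heads for carries -0.41 e on O5 at the reactant end of the path, against -0.43 e on O5 at the transition state.

What remains is how far the two bonds to the hydrogen have come. The saddle point shows H3-C3 with a bond order of 0.43 and H3-O5 with a bond order of 0.42. H3-C3 stands at 56% of its change in bond order, and H3-O5 stands at 51% of its change in bond order. On average the two forming and breaking bonds stand at 54% of their change in bond order. The calculation adds a synchronicity of 0.95 at the transition state. At the transition state, H3-C3 and H3-O5 are about equally far along. Along the path the bonds change in one stage. The blind forecast that the transition state would be late does not hold: the transition state is central.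

Now the cost. Unless the sentence names something else, read every energy as electronic energy at ωB97M-V/def2-TZVP on geometries from B3LYP-D3(BJ)/def2-SVP in the gas phase and every barrier as measured from the reactant at its lowest located minimum. The overall step carries a reaction energy of 9.0 kcal/mol at ωB97M-V/def2-TZVP//B3LYP-D3(BJ)/def2-SVP in the gas phase, in electronic energy, between the reactant and the product, each at its lowest located minimum. Does the surrounding medium matter for the climb? Going from the gas phase to the SMD (solvation model based on density) continuum model of acetonitrile at B3LYP-D3(BJ)/def2-SVP, in electronic energy, moves the barrier, counted from the reactant at its lowest located minimum, by 0.5 kcal/mol: the two values count as about the same. Next, going from the gas phase to the SMD (solvation model based on density) continuum model of toluene at B3LYP-D3(BJ)/def2-SVP, in electronic energy, moves the barrier, counted from the reactant at its lowest located minimum, by 0.3 kcal/mol: the two values count as about the same. The last question is the height of the barrier itself, method by method. With the saddle point and the minima on both sides kept as optimised at B3LYP-D3(BJ)/def2-SVP, the barrier in electronic energy above the reactant at its lowest located minimum in the gas phase comes to 26.6 kcal/mol at B3LYP-D3(BJ)/def2-SVP, 30.6 kcal/mol at B3LYP-D3(BJ)/6-31G(d), 32.4 kcal/mol at M06-2X/6-31G(d), 29.5 kcal/mol at M06-2X/def2-TZVP and 29.7 kcal/mol at ωB97M-V/def2-TZVP. The blind forecast of 37.0 kcal/mol for the barrier in electronic energy above the reactant at its lowest located minimum at ωB97M-V/def2-TZVP//B3LYP-D3(BJ)/def2-SVP in the gas phase proved 7.3 kcal/mol too high.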